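`C[C:9](C)=[N+:8]=[N-:3].C/[CH:1]=[CH:4]/C>>C[C:9]1(C)[N:8]=[N:3][C@H:4](C)[C@H:1]1C`

`C[C:9](C)=[N+:8]=[N-:3].CS(=O)(=O)/[CH:1]=[CH:4]/C>>CS(=O)(=O)[C@@H:1]1[C:9](C)(C)[N:8]=[N:3][C@H:4]1C`

The two reactions shown share their class: either one, taken from left to right as drawn, is a 1,3-dipolar cycloaddition of a diazo compound to an alkene.

Same in both: the left-hand side starts from the diazo compound `C[C:9](C)=[N+:8]=[N-:3]`, a chain of C9, N8 and N3 with two methyl groups on C9 and formal charges on N8 and N3. Its partner is an alkene with a double bond between C1 and C4 and a methyl group on C4. For the methyl member that alkene is `C/[CH:1]=[CH:4]/C`; for the methylsulfonyl member it is `CS(=O)(=O)/[CH:1]=[CH:4]/C`. Each right-hand side is a single molecule, `C[C:9]1(C)[N:8]=[N:3][C@H:4](C)[C@H:1]1C` for the methyl member and `CS(=O)(=O)[C@@H:1]1[C:9](C)(C)[N:8]=[N:3][C@H:4]1C` for the methylsulfonyl member. Reading the atoms around, each has a ring of five: C9, N8, N3, C4, C1. Two bonds form, C9-C1 and N3-C4, and these close the ring. C9-N8 drops to a single bond, and so does C1-C4. The formal charges are gone on the right-hand side. The one changed group is the substituent on C1: a methyl group in the methyl member, a methylsulfonyl group in the methylsulfonyl member, attached through its sulfur. It sits directly on an atom whose bonds change, on both sides: on the left C1 is an alkene carbon, on the right a ring carbon bonded to C9 and C4.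

What is compared throughout is the reaction energy at B3LYP-D3(BJ)/def2-SVP in the gas phase; a difference of 1.0 kcal/mol or less is too close to call; above that, the lower reaction energy is the more negative or less positive one; for both members the reaction energy is taken between the separate, relaxed molecules of the two sides, right-hand side less left-hand side; the four numbers rest on the structures optimised at B3LYP-D3(BJ)/def2-SVP, on which the harmonic frequencies are computed at the same level; each free energy is that of ideal gases at 1 atm and 298.15 K; two molecules end as one in both reactions: translation and rotation are given up for vibration, a loss of entropy that the free energy counts and the electronic energy does not.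

For the reaction energy in electronic energy the calculation returns -35.2 kcal/mol for the methyl member and -39.8 kcal/mol for the methylsulfonyl member, so that the methylsulfonyl member lies 4.6 kcal/mol lower.

In free energy the reaction energy of the methyl member is -16.6 kcal/mol and that of the methylsulfonyl member -20.4 kcal/mol: the methylsulfonyl member is lower in reaction energy by 3.8 kcal/mol.

Run the methylsulfonyl member's reaction forwards and the methyl member's backwards, on paper: the energy of that exchange is the methylsulfonyl member's reaction energy less the methyl member's.

The methyl member's reaction energy shifts by +18.6 kcal/mol between electronic energy and free energy; the methylsulfonyl member's shifts by +19.4 kcal/mol; with its sign, the difference is -4.6 kcal/mol before and -3.8 kcal/mol after the change, 0.8 kcal/mol apart.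

For this class the count runs over 132 pairs, which draw on 150 reactions: a pair's difference changes by a median of 0.4 kcal/mol, against 17.9 kcal/mol for a reaction energy alone, both as sizes; in eight pairs out of ten the change is 0.8 kcal/mol or less; of 92 pairs with a lower member in electronic energy, that member is still the lower in free energy in 81, the other one in none, and the call is too close in 11; this pair is part of that count.

For one more pair from the class, the difference in electronic energy serves as the estimate in free energy, to within 0.8 kcal/mol eight times out of ten; the ranking is kept in 81 of 92 ranked pairs; for a single reaction energy the median shift is 17.9 kcal/mol, two times the difference's 0.4 kcal/mol or more; the accuracy of the harmonic treatment is not what these counts test.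

This pair: a change of 0.8 kcal/mol in the difference, within the 0.8 kcal/mol that covers eight pairs in ten; the ranking is the same both times: the methylsulfonyl member lies lower in electronic energy and in free energy.

How often such an estimate holds was counted on some computed cases of the class; for further cases it may hold less often.

With the geometries unchanged, a better level, ωB97M-V/def2-TZVP, gives electronic reaction energies of -42.9 kcal/mol for the methyl member and -43.4 kcal/mol for the methylsulfonyl member. By those values the two reaction energies are too close to rank. In free energy, by the same corrections as above, they become -24.3 kcal/mol for the methyl member and -24.0 kcal/mol for the methylsulfonyl member, so there the two reaction energies are too close to rank.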